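`C[C:2]1=[N+:1]([O-:4])CCC1.CCOC[C:9]#[CH:7]`

Five atoms make up the ring in which the bonds change at the saddle point of this step, C2, N1, O4, C7 and C9, and the reaction as drawn is `C[C:2]1=[N+:1]([O-:4])CCC1.CCOC[C:9]#[CH:7]>>CCOC[C:9]1=[CH:7][O:4][N:1]2CCC[C@:2]21C`. The step drawn here, read from left to right, is a 1,3-dipolar cycloaddition of a nitrone to an alkyne. In the left-hand molecule, C2 carries a methyl group and is double-bonded to N1, which bears a formal positive charge and holds O4 with a formal negative charge. N1 and C2 also belong to a drawn ring of five atoms, closed by three methylene groups. In the other molecule, C9 carries the ethoxymethyl group, C7 carries a hydrogen, and a triple bond joins the two carbons. Reading across to the product, two bonds form, C2-C9 and O4-C7. C2-N1 drops to a single bond, and C9-C7 remains as a double bond. The formal charges are gone from N1 and O4.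

The saddle point and the minima on both sides were optimised at B3LYP-D3(BJ)/def2-SVP. Every other level here is a single point on those structures. How high is the barrier at the level of the optimisation? What does each other level give for the barrier and for the reaction energy, and by how much does each barrier differ from the first?

What follows is electronic energy at B3LYP-D3(BJ)/def2-SVP in the gas phase, with each barrier counted from the separated molecules, wherever nothing else is named. The optimisation level itself yields a barrier that comes to 9.1 kcal/mol above the separated molecules, in electronic energy at B3LYP-D3(BJ)/def2-SVP in the gas phase. For the step as a whole, the calculation arrives at a -48.1 kcal/mol reaction energy between the separate, relaxed molecules of the two sides, in electronic energy at B3LYP-D3(BJ)/def2-SVP in the gas phase.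

Next comes the single point at M06-2X/6-311+G(d,p). For the saddle point, this calculation yields a barrier that comes to 13.5 kcal/mol above the separated molecules, in electronic energy at M06-2X/6-311+G(d,p)//B3LYP-D3(BJ)/def2-SVP in the gas phase. Between the two ends of the step stands a -47.4 kcal/mol reaction energy between the separate, relaxed molecules of the two sides, in electronic energy at M06-2X/6-311+G(d,p)//B3LYP-D3(BJ)/def2-SVP in the gas phase. With B3LYP-D3(BJ)/def2-SVP as the reference, M06-2X/6-311+G(d,p)//B3LYP-D3(BJ)/def2-SVP gives a barrier, counted from the separated molecules, that is 4.4 kcal/mol higher, in electronic energy in the gas phase.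

The remaining single point uses ωB97X-D/def2-TZVP. Here the saddle point comes out with a barrier that comes to 16.3 kcal/mol above the separated molecules, in electronic energy at ωB97X-D/def2-TZVP//B3LYP-D3(BJ)/def2-SVP in the gas phase. The two ends of the step are separated by a -46.1 kcal/mol reaction energy between the separate, relaxed molecules of the two sides, in electronic energy at ωB97X-D/def2-TZVP//B3LYP-D3(BJ)/def2-SVP in the gas phase. With B3LYP-D3(BJ)/def2-SVP as the reference, ωB97X-D/def2-TZVP//B3LYP-D3(BJ)/def2-SVP gives a barrier, counted from the separated molecules, that is 7.2 kcal/mol higher, in electronic energy in the gas phase.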